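In `O=[C:2]=[CH:4]Br.COC(C)=[C:3]=[O:5]>>CO/C(C)=[C:3]1/[C@@H:4](Br)[C:2](=O)[O:5]1`, a bromine atom and a hydrogen sit on C4, the terminal carbon of bromoketene, `O=[C:2]=[CH:4]Br`, and C2 next to it bears the unlabelled carbonyl oxygen. In methoxy(methyl)ketene, `COC(C)=[C:3]=[O:5]`, a methoxy group and a methyl group sit on the unlabelled terminal carbon next to C3, and O5 is the oxygen on C3. As drawn, from left to right, this step is a [2+2] cycloaddition of two ketenes to a 4-alkylidene beta-lactone (the diketene type).

Each ketene is a chain of three heavy atoms joined by two double bonds. In bromoketene the chain runs from the carbonyl oxygen through C2 to C4; in methoxy(methyl)ketene it runs from O5 through C3 to the carbon with the methoxy and methyl groups. One double bond of each chain takes part in the reaction: C4-C2 in bromoketene and C3-O5 in methoxy(methyl)ketene. The other double bond of each chain stands in the product as drawn: the carbonyl group on C2 and the double bond from C3 to the carbon with the methoxy and methyl groups.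

Two bonds form, and none breaks. C4-C3 forms between the bromine-bearing carbon of bromoketene and the middle carbon of methoxy(methyl)ketene. C2-O5 forms between the middle carbon of bromoketene and the oxygen of methoxy(methyl)ketene. C4-C2 drops to a single bond, and C3-O5 drops to a single bond.

New in `CO/C(C)=[C:3]1\[O:5][C:2](=O)[C@@H:4]1Br` is a four-membered ring of C3, C4, C2 and O5. C4 is now a stereocentre bearing bromine and hydrogen, C2 is a carbonyl carbon bonded to the ring oxygen O5, and C3 bears the exocyclic double bond.

In this class two molecules meet at the saddle point; level, geometries and harmonic frequencies: B3LYP-D3(BJ)/def2-SVP; ideal gases, 298.15 K, 1 atm each; barriers count from the separated molecules. A Gibbs free energy of activation adds to the electronic barrier the changes in zero-point energy, thermal enthalpy and, times minus the temperature, entropy. A correction of +13.1 kcal/mol leads from 13.1 kcal/mol in electronic energy to 26.2 kcal/mol in free energy. The entropy term alone comes to +12.7 kcal/mol: at the saddle point two molecules move as one unit, and free motion has turned into vibration. 272 reactions of the class are counted: their median correction is +14.0 kcal/mol, and four of five run from +13.1 kcal/mol to +14.9 kcal/mol; here it lies at the lower end of that range. What to try on a further reaction of the class: add 14.0 kcal/mol, allow a margin of 0.9 kcal/mol; at least four cases in five stayed inside that. This reaction's own sum, 27.1 kcal/mol, misses the computed 26.2 kcal/mol by 0.9 kcal/mol: inside the margin.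

How often such an estimate holds was counted on some computed cases of the class; for further cases it may hold less often.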